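`CC(C)(C)OC(=O)[CH:5]=[N+:9]=[N-:8].FC(F)C[C:7]#[CH:1]`

What does exchanging the tert-butoxycarbonyl group on C5 for a 4-methoxyphenyl group do to the barrier and the transition state of this cycloaddition?

The reaction of the first member is drawn `CC(C)(C)OC(=O)[CH:5]=[N+:9]=[N-:8].FC(F)C[C:7]#[CH:1]>>CC(C)(C)OC(=O)[C@H:5]1[N:9]=[N:8][CH:1]=[C:7]1CC(F)F`. The second member starts from `COc1ccc([CH:5]=[N+:9]=[N-:8])cc1` and the same alkyne, `[CH:1]#[C:7]CC(F)F`. The varied group sits directly on C5, the diazo carbon, which is a reacting atom: it is bonded to N9 and gains a new bond to C7. In the alkyne, C7 carries the difluoroethyl chain and C1 carries hydrogen. The terminal nitrogen N8 is the atom that bonds to C1. Two bonds form, C5-C7 and N8-C1, and the drawn product has a five-membered ring.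

From the structures the forecaster expected the diazo compound to act mainly through its highest occupied orbital, giving electrons to the alkyne. The forecaster reasoned that a 4-methoxyphenyl group on C5 would raise that orbital and leave a reactive dipole that would give up little on reaching the transition state. The tert-butyl ester on C5 would pull electron density away from that carbon, and it would stabilise the dipole and lower the orbital. That reagent should have to pay more to distort and to bond to the alkyne. The forecaster concluded that the 4-methoxyphenyl member would have the lower barrier, and it guessed a definite size for the gap.

The setting, unless another is named: electronic energy, ωB97M-V/def2-TZVP//B3LYP-D3(BJ)/def2-SVP, the gas phase, with a barrier measured from the separated molecules. On the direction of the change: the blind forecast that the 4-methoxyphenyl member would have the lower barrier holds: the barrier in electronic energy above the separated molecules at ωB97M-V/def2-TZVP//B3LYP-D3(BJ)/def2-SVP in the gas phase for the 4-methoxyphenyl member, 14.8 kcal/mol, is lower than that for the tert-butoxycarbonyl member, 18.4 kcal/mol. Turning to the size of the gap, the blind forecast of 5.0 kcal/mol for the gap by which the 4-methoxyphenyl member would lie below the other, both barriers taken in electronic energy above the separated molecules at ωB97M-V/def2-TZVP//B3LYP-D3(BJ)/def2-SVP in the gas phase, came out 1.4 kcal/mol too large, which counts as a hit. Between the two members, the barrier in electronic energy above the separated molecules at ωB97M-V/def2-TZVP//B3LYP-D3(BJ)/def2-SVP in the gas phase of the 4-methoxyphenyl member lies 3.6 kcal/mol below that of the tert-butoxycarbonyl member.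

The varied group stands on C5. The bond to ask about next is C5-C7. The optimised structures have C5-C7 at 2.24 Å at the transition state of the tert-butoxycarbonyl member and C5-C7 at 2.27 Å at the transition state of the 4-methoxyphenyl member. The other forming bond, N8-C1, lies across the ring from the varied group. N8-C1 at the transition state of the 4-methoxyphenyl member, 2.25 Å, is longer than that bond at the transition state of the tert-butoxycarbonyl member, 2.21 Å.

By bond order is meant the Wiberg bond order in the IAO basis, at B3LYP-D3(BJ)/def2-SVP. At the transition state of the 4-methoxyphenyl member, C5-C7 and N8-C1 are about equally far along. The two members are about the same in the share of its change in bond order that C5-C7 has made and the share of its change in bond order that N8-C1 has made, all at the transition state. The transition state is early in both members.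

At the end of the step, the reaction energy in electronic energy between the separate, relaxed molecules of the two sides at ωB97M-V/def2-TZVP//B3LYP-D3(BJ)/def2-SVP in the gas phase for the tert-butoxycarbonyl member, -50.1 kcal/mol, is higher than that for the 4-methoxyphenyl member, -55.1 kcal/mol. The barrier in electronic energy above the separated molecules at B3LYP-D3(BJ)/def2-SVP in the gas phase for the tert-butoxycarbonyl member, 13.1 kcal/mol, is higher than that for the 4-methoxyphenyl member, 11.5 kcal/mol.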